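`C[C:8](=[O:9])/[CH:4]=[C:1](/c1ccc(C(F)(F)F)cc1)[CH3:2]>>C/[C:8]([OH:9])=[CH:4]/[C:1](c1ccc(C(F)(F)F)cc1)=[CH2:2]`

`CC(C)/[C:1](=[CH:4]/[C:8](C)=[O:9])[CH3:2]>>CC(C)[C:1](/[CH:4]=[C:8](/C)[OH:9])=[CH2:2]`

One class holds both reactions shown: taken from left to right as drawn, either one is a [1,5] sigmatropic shift of hydrogen from a methyl group, cis to the carbonyl group, to the oxygen of an enone or enal, giving a dienol.

One group separates the two reactions: the 4-(trifluoromethyl)phenyl member carries a 4-(trifluoromethyl)phenyl ring on C1, where the isopropyl member carries an isopropyl group. On the left-hand side of each reaction stands an enone. C8 is its carbonyl carbon, double-bonded to O9 and bearing a methyl group; C4 joins C8 to C1 and is double-bonded to C1; and C1 also bears C2, a methyl carbon that holds H2. On the right-hand side of each stands a dienol, in which O9 bears the former H2 as a hydroxyl group and C2 is a methylene end. The O9-H2 bond is new on the right-hand side, and the C2-H2 bond is gone. The carbon chain and the oxygen differ in the drawing too: C1-C2 rises to a double bond, C4-C8 rises to a double bond, C1-C4 drops to a single bond, and C8-O9 drops to a single bond. On both sides of both reactions the changed group is attached directly to C1, an atom of both C1-C2 and C1-C4. C8 and O9 lie further off from it, beyond C4.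

Only the level changes; the reaction energies stay electronic and in the gas phase; both reaction energies are defined alike: the difference between the reactant and the product, each at its lowest located minimum, with the left-hand side subtracted; the structures of reactants and products were optimised once, at B3LYP-D3(BJ)/def2-SVP, and both levels use them; reaction energies are ranked with their signs, the more negative being the lower, and not ranked at 1.0 kcal/mol or less apart.

For the reaction energy at B3LYP/def2-SVP the calculation returns 11.1 kcal/mol for the 4-(trifluoromethyl)phenyl member and 11.5 kcal/mol for the isopropyl member; neither is named as the lower, since 0.4 kcal/mol is too close to call.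

At B3LYP-D3(BJ)/def2-SVP, 9.8 kcal/mol is computed as the reaction energy of the 4-(trifluoromethyl)phenyl member, 11.0 kcal/mol as that of the isopropyl member; the 4-(trifluoromethyl)phenyl member's reaction energy is the lower of the two, by 1.2 kcal/mol.

Subtracting the 4-(trifluoromethyl)phenyl member's reaction energy from the isopropyl member's gives the energy of a formal exchange: the isopropyl member's reaction forwards, the 4-(trifluoromethyl)phenyl member's backwards.

Between B3LYP/def2-SVP and B3LYP-D3(BJ)/def2-SVP the shifts in reaction energy are -1.3 kcal/mol for the 4-(trifluoromethyl)phenyl member, -0.5 kcal/mol for the isopropyl member; with its sign, the difference is +0.4 kcal/mol before and +1.2 kcal/mol after the change, 0.8 kcal/mol apart.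

For this class the count runs over 75 pairs, which draw on 67 reactions: a reaction energy shifts by 0.4 kcal/mol in the median, a difference by 0.4 kcal/mol (sizes only); eight in ten differences change by 1.0 kcal/mol at most; ranking is possible at B3LYP/def2-SVP for 49 pairs: at B3LYP-D3(BJ)/def2-SVP the ranking comes out the same in 34, opposite in none, too close to call in 15; the pairs counted for the class include this pair.

If a pair is a new one of this class, the difference at B3LYP-D3(BJ)/def2-SVP can be put equal to the one at B3LYP/def2-SVP, a rule that is off by 1.0 kcal/mol or less eight times out of ten; in 34 of the 49 ranked pairs the lower member stays the same; in this class one reaction energy alone shifts no more than a difference changes: 0.4 kcal/mol against 0.4 kcal/mol in the median; whether either level is right in itself, these counts do not say.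

This pair's own difference changes by 0.8 kcal/mol between the two settings, within the rule's 1.0 kcal/mol; the call is too close at B3LYP/def2-SVP; at B3LYP-D3(BJ)/def2-SVP the lower reaction energy belongs to the 4-(trifluoromethyl)phenyl member.

How often such an estimate holds was counted on some computed cases of the class; for further cases it may hold less often.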